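What has to happen to the bonds in `Clc1ccccc1[C:5]#[N+:4][S-:9].CC(C)(C)[C:7]#[CH:2]>>CC(C)(C)[c:7]1[c:5](-c2ccccc2Cl)[n:4][s:9][cH:2]1`, and how high is the barrier of this step?

Two bonds have to be made, C5-C7 and S9-C2, and no bond has to be broken outright. As drawn, from left to right, this step is a 1,3-dipolar cycloaddition of a nitrile sulfide to an alkyne. Let us take the two molecules one at a time. The first, `[S-:9][N+:4]#[C:5]c1ccccc1Cl`, is a benzene ring with two neighbouring substituents: a chlorine atom on one ring carbon, and the atom C5 on the next ring carbon. C5 is joined by a triple bond to N4, and N4 is joined by a single bond to S9, which ends the chain. N4 carries a formal positive charge and S9 a formal negative charge, so the molecule is neutral overall. Its two reacting ends are C5 and S9.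

The second molecule, `[CH:2]#[C:7]C(C)(C)C`, has a triple bond between C7 and C2. C7 bears a tert-butyl group, three methyl groups on one carbon, and C2 bears one hydrogen atom.

Now match the ends. As drawn, C5 pairs with C7, the alkyne carbon with the tert-butyl group, and S9 pairs with C2, the alkyne carbon with the hydrogen atom. C5-N4 and C7-C2, both triple bonds in the reactants, remain bonds between the same atoms, and the order of each goes down. The chlorine atom and the benzene ring stay as drawn.

The product, `CC(C)(C)[c:7]1[cH:2][s:9][n:4][c:5]1-c1ccccc1Cl`, has one new five-membered ring, made of S9, C2, C7, C5 and N4, and it has no formal charges. In that ring C5 now bears the chlorophenyl group, C7 the tert-butyl group and C2 its hydrogen atom.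

Both barriers count from the separated molecules, at B3LYP-D3(BJ)/def2-SVP, with geometries and harmonic frequencies of that level, as ideal gases at 298.15 K and 1 atm each; in this class two molecules meet at the saddle point. The Gibbs free energy of activation is the electronic barrier plus the changes in zero-point energy and thermal enthalpy, plus the entropy term, which is minus the temperature times the change in entropy. 11.4 kcal/mol in electronic energy, 24.1 kcal/mol in free energy: a correction of +12.7 kcal/mol. By itself the entropy term is +12.3 kcal/mol: two molecules that moved freely are one unit at the saddle point, and that motion is now vibration. 337 reactions counted for the class: a median correction of +12.0 kcal/mol, four in five between +10.6 kcal/mol and +13.8 kcal/mol; here it lies inside that range. For a further reaction of the class: its electronic barrier plus 12.0 kcal/mol, margin 1.8 kcal/mol: enough in at least four of five counted reactions. This reaction's own sum, 23.4 kcal/mol, misses the computed 24.1 kcal/mol by 0.7 kcal/mol: inside the margin.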